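`CCOc1ccc[n:4]c1.C1CC1[CH2:2][Br:9]`

I start with what is drawn. N4 is the nitrogen of a six-membered ring. That ring carries an ethoxy group, and one ring carbon stands between N4 and the carbon bearing that group. C2 is a methylene carbon. It bears Br9 and a three-membered ring, and its other two substituents are hydrogens. I write the reaction down: `CCOc1ccc[n:4]c1.C1CC1[CH2:2][Br:9]>>CCOc1ccc[n+:4]([CH2:2]C2CC2)c1.[Br-:9]`. On the right, N4 bears a formal positive charge and Br9 stands alone as bromide. Two bonds change. N4-C2 forms. C2-Br9 breaks.

As drawn, from left to right, this step is a Menshutkin-type alkylation of an azine at nitrogen by an alkyl halide.

What should these structures lead to? The forecaster reasoned that the ethoxy group could not donate into N4 from its position. It reasoned that the group would pull on N4 slightly, and that N4 would stay a competent nucleophile toward a primary carbon. The forecaster expected the small ring on C2 to leave the backside approach open. The forecaster thought the bent bonds of that ring would ease the partial positive charge on C2. Bromide was thought to be a good leaving group. The forecaster judged the barrier above the complex from these points and settled on a figure. The forecaster pictured a single displacement through one transition state, with no intermediate or plateau on the way. It expected that transition state to be late and product-like. It expected the change in C2-Br9 to come before the change in N4-C2.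

Now I walk the path from the reactant end. Barriers are counted from the complex of the two partners; unless something else is named they are given in electronic energy, in a conductor-like polarizable continuum model of acetonitrile, at B3LYP-D3(BJ)/ma-def2-SVP (with p functions on hydrogen); the geometries were optimised in that medium too. Bond orders are Wiberg bond orders in the IAO basis.

I commit to two bonds to watch, N4-C2 and C2-Br9. I read them near the start of the stretch: at 3% of the stretch of the path in which the bonds change the electronic energy at B3LYP-D3(BJ)/ma-def2-SVP (with p functions on hydrogen) in a conductor-like polarizable continuum model of acetonitrile is 6.8 kcal/mol above the complex of the two partners, with N4-C2 at 2.77 Å (bond order 0.03), C2-Br9 at 2.12 Å (0.84).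

Where does the transition state lie? The transition state comes at 41% of the stretch of the path in which the bonds change. The blind forecast that the transition state would be late does not hold: the two forming and breaking bonds have made 38% of their change in bond order at the transition state, on average: by that measure (under 40% early, over 60% late) it is early; where it lies on the way, in per cent of the stretch, is another measure.

How high is it? The calculation gives an 18.3 kcal/mol barrier in electronic energy above the complex of the two partners at ωB97M-V/def2-TZVP//B3LYP-D3(BJ)/ma-def2-SVP (with p functions on hydrogen) in a conductor-like polarizable continuum model of acetonitrile. The path's own barrier is a 13.1 kcal/mol barrier in electronic energy above the complex of the two partners at B3LYP-D3(BJ)/ma-def2-SVP (with p functions on hydrogen) in a conductor-like polarizable continuum model of acetonitrile. The blind forecast of 21.0 kcal/mol for the barrier in electronic energy above the complex of the two partners at B3LYP-D3(BJ)/ma-def2-SVP (with p functions on hydrogen) in a conductor-like polarizable continuum model of acetonitrile lies 7.9 kcal/mol over the calculated value.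

Turning to the sequence: the blind forecast that C2-Br9 would change before N4-C2 along the path stays open: the calculation does not settle it. The forecast that the path would run in one stage holds: the path runs in one stage.

I go back to N4 and C2, and to Br9, at the last point I take: at 98% of the stretch of the path in which the bonds change the electronic energy at B3LYP-D3(BJ)/ma-def2-SVP (with p functions on hydrogen) in a conductor-like polarizable continuum model of acetonitrile is 9.3 kcal/mol below the complex of the two partners, with N4-C2 at 1.65 Å (bond order 0.83), C2-Br9 at 3.18 Å (0.03).

The point at 98% of that stretch is not the path's end: its energy stands 13.0 kcal/mol above the minimum at the product end of the path. The step comes to a -22.3 kcal/mol reaction energy in electronic energy between the minima at the two ends of the path at B3LYP-D3(BJ)/ma-def2-SVP (with p functions on hydrogen) in a conductor-like polarizable continuum model of acetonitrile.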